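In `CN(C)C(=O)[C:3](/[CH:4]=[CH:2]\[CH:8]=[CH:7]\C)=[C:9]=O>>CN(C)C(=O)[C:3]1=[CH:4][CH:2]=[CH:8][C@H:7](C)[C:9]1=O` the one bond that has to be made is C9-C7, between the ketene carbon C9 and the methyl-bearing chain end C7. The drawing severs no link between atoms. In the same step C3-C4 rises to a double bond and C2-C8 rises to a double bond, while C9-C3 drops to a single bond, C4-C2 drops to a single bond and C8-C7 drops to a single bond. C3 carries the dimethylamide group throughout, C7 keeps its methyl group and becomes a stereocentre, and C9 becomes a ring carbonyl carbon.

The step drawn here, read from left to right, is a six-electron ring closure of a dienylketene to a cyclohexa-2,4-dienone.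

How high is the saddle point between these two structures? Is that height a single number, or does it depend on the kind of energy, the level of theory and the medium in which it is quoted?

Energies are given in electronic energy at ωB97M-V/def2-TZVP//B3LYP-D3(BJ)/def2-SVP in the gas phase, unless something else is named, and a barrier is counted from the reactant at its lowest located minimum. On that convention, the closure of the new bond faces a 12.1 kcal/mol barrier in electronic energy above the reactant at its lowest located minimum at ωB97M-V/def2-TZVP//B3LYP-D3(BJ)/def2-SVP in the gas phase.

Now the kinds of energy, taken in turn for the same saddle point. Zero-point energy enters next, and the calculation arrives at an 11.9 kcal/mol barrier in electronic energy with zero-point energy above the reactant at its lowest located minimum at ωB97M-V/def2-TZVP//B3LYP-D3(BJ)/def2-SVP in the gas phase. Enthalpy brings an 11.1 kcal/mol barrier in enthalpy above the reactant at its lowest located minimum at ωB97M-V/def2-TZVP//B3LYP-D3(BJ)/def2-SVP in the gas phase. Free energy in the harmonic treatment brings a 13.9 kcal/mol barrier in free energy (harmonic, 1 atm) above the reactant at its lowest located minimum at ωB97M-V/def2-TZVP//B3LYP-D3(BJ)/def2-SVP in the gas phase. Treating the low modes after Grimme yields a 13.3 kcal/mol barrier in free energy (low modes after Grimme, 1 atm) above the reactant at its lowest located minimum at ωB97M-V/def2-TZVP//B3LYP-D3(BJ)/def2-SVP in the gas phase.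

For a dissolved species, the standard state of a free energy is the reference concentration at which that species is taken to stand.

Referred to such a state, the harmonic treatment has a 13.9 kcal/mol barrier in free energy (harmonic, 1 M) above the reactant at its lowest located minimum at ωB97M-V/def2-TZVP//B3LYP-D3(BJ)/def2-SVP in the gas phase. The treatment after Grimme has a 13.3 kcal/mol barrier in free energy (low modes after Grimme, 1 M) above the reactant at its lowest located minimum at ωB97M-V/def2-TZVP//B3LYP-D3(BJ)/def2-SVP in the gas phase.

How far does the electronic barrier depend on the method applied to fixed structures? Keeping the structures of the saddle point and of the minima on both sides as B3LYP-D3(BJ)/def2-SVP gave them, the barrier in electronic energy above the reactant at its lowest located minimum in the gas phase is 9.1 kcal/mol at B3LYP-D3(BJ)/def2-SVP, 8.6 kcal/mol at B3LYP-D3(BJ)/6-31G(d), 11.2 kcal/mol at ωB97X-D/def2-SVP and 12.1 kcal/mol at ωB97M-V/def2-TZVP. Set against the level that produced the geometries, the two comparisons run as follows: going from B3LYP-D3(BJ)/def2-SVP to B3LYP-D3(BJ)/6-31G(d)//B3LYP-D3(BJ)/def2-SVP, in electronic energy in the gas phase, moves the barrier, counted from the reactant at its lowest located minimum, by 0.5 kcal/mol, which counts as about the same, and going from B3LYP-D3(BJ)/def2-SVP to ωB97X-D/def2-SVP//B3LYP-D3(BJ)/def2-SVP, in electronic energy in the gas phase, raises the barrier, counted from the reactant at its lowest located minimum, by 2.1 kcal/mol.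

The medium is the last thing varied, beginning with one solvent under two continuum models. Going from the gas phase to a conductor-like polarizable continuum model of acetonitrile at B3LYP-D3(BJ)/def2-SVP, in electronic energy, moves the barrier, counted from the reactant at its lowest located minimum, by 0.2 kcal/mol, which counts as about the same, and going from the gas phase to the SMD (solvation model based on density) continuum model of acetonitrile at B3LYP-D3(BJ)/def2-SVP, in electronic energy, moves the barrier, counted from the reactant at its lowest located minimum, by 0.1 kcal/mol, which counts as about the same. A second solvent comes next, under the same pair of models. Going from the gas phase to a conductor-like polarizable continuum model of toluene at B3LYP-D3(BJ)/def2-SVP, in electronic energy, moves the barrier, counted from the reactant at its lowest located minimum, by 0.1 kcal/mol, which counts as about the same, and going from the gas phase to the SMD (solvation model based on density) continuum model of toluene at B3LYP-D3(BJ)/def2-SVP, in electronic energy, moves the barrier, counted from the reactant at its lowest located minimum, by 0.2 kcal/mol, which counts as about the same.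

Where does the step lead?

The ring closure has a reaction energy in electronic energy between the minima at the two ends of the path at B3LYP-D3(BJ)/def2-SVP in the gas phase that comes to -26.2 kcal/mol. The same closure has a reaction energy in electronic energy between the minima at the two ends of the path at ωB97M-V/def2-TZVP//B3LYP-D3(BJ)/def2-SVP in the gas phase that comes to -26.9 kcal/mol.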